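The two reactants are `Br[C:3]#[N+:8][O-:2]` and `O=C1CC[CH:6]=[C:7]1Br`. In the former, a linear chain of three reacting atoms runs from C3 through N8 to O2. C3 carries a bromine atom, N8 is drawn with a formal positive charge and O2 with a formal negative charge. In the latter, a ring of five carbon atoms holds a carbonyl group and, next to it, the double bond C6-C7. C7 is the ring atom joined to the carbonyl carbon, and it carries a bromine atom of its own. C6 carries one hydrogen atom and is joined to a methylene group of the ring.

The product is `O=C1CC[C@@H:6]2[C:3](Br)=[N:8][O:2][C@:7]12Br`. Two bonds form: C3-C6 is a new bond between carbon atoms, and O2-C7 is a new bond between oxygen and carbon. As drawn, C3-N8 drops to a double bond and C6-C7 drops to a single bond. The new ring shares the bond C6-C7 with the carbon ring, so the product is bicyclic, and both C6 and C7 become stereocentres. At the transition state the reacting atoms form a ring of five atoms.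

The drawn structures leave several things open. Where do the atoms of the two new bonds stand at the reactant end of the path, and where at the product end? Where along the path does the transition state lie, and how high is it? Do the two new bonds close together or one after the other?

Two conventions are needed to follow the path: the charges are IAO charges and the bond orders are of Wiberg's kind, in the IAO basis. As for the energies, unless something else is named, an energy here is an electronic energy at B3LYP-D3(BJ)/def2-SVP in the gas phase, and a barrier is counted from the complex of the two partners.

The place to start is the reactant end, with the two gaps between the partners, from C3 to C6 and from O2 to C7: at 2% of the stretch of the path in which the bonds change the electronic energy at B3LYP-D3(BJ)/def2-SVP in the gas phase is 10.2 kcal/mol above the complex of the two partners, with C3-C6 at 2.50 Å (bond order 0.07), O2-C7 at 2.71 Å (0.04).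

The next thing to locate is the top of the energy profile. In the calculation, the transition state lies at 25% of the stretch of the path in which the bonds change. The optimised saddle point stands for a barrier in electronic energy above the complex of the two partners at B3LYP-D3(BJ)/def2-SVP in the gas phase that comes to 14.6 kcal/mol. A single-point energy on the same geometry yields a barrier in electronic energy above the complex of the two partners at ωB97M-V/def2-TZVP//B3LYP-D3(BJ)/def2-SVP in the gas phase that comes to 18.9 kcal/mol.

Then comes the question of sequence between the two new bonds. The computed bond orders settle it: along the path O2-C7 lags behind C3-C6.

What remains is the product end, where the same two contacts are looked at again: at 99% of the stretch of the path in which the bonds change the electronic energy at B3LYP-D3(BJ)/def2-SVP in the gas phase is 29.6 kcal/mol below the complex of the two partners, with C3-C6 at 1.53 Å (bond order 0.98), O2-C7 at 1.57 Å (0.85).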